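A: Two groups sit on the reacting atoms of `C[n:3]1[n:1][n:7][c:2](-c2ccc(C(F)F)cc2)[n:9]1>>C[N-:3][N+:9]#[C:2]c1ccc(C(F)F)cc1.[N:1]#[N:7]`: a methyl group on N3, and on C2 a phenyl ring that carries a difluoromethyl group para to that link.

B: And the reactant itself?

A: The reactant `Cn1nnc(-c2ccc(C(F)F)cc2)n1` is a five-membered ring of four nitrogens and one carbon.

B: Walk me round it.

A: Start at N3, whose ring neighbours are N1 and N9. N1 is bonded to N7, N7 to C2, and C2 to N9, which completes the ring. N9 therefore stands between C2 and N3.

B: What leaves?

A: The product side shows dinitrogen `[N:1]#[N:7]`, built from N1 and N7. Those two atoms are neighbours in the ring, so two ring bonds must go to free them: C2-N7 breaks and N3-N1 breaks.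

B: And what remains on the other side?

A: A chain of three atoms, C2, N9 and N3, with the aryl ring at one end and the methyl group at the other: `C[N-][N+]#Cc1ccc(C(F)F)cc1`.

B: How is that chain drawn?

A: C2-N9 is a triple bond there, with the plus sign on N9 and the minus sign on N3.

B: Do the two groups move?

A: Neither group moves: the methyl group stays on N3 and the aryl ring stays on C2. N3 and N9 also stay bonded to each other.

B: And the pair that leaves?

A: N1-N7 is the triple bond of dinitrogen in the product.

B: How high is the barrier to this split?

A: Each number in a solvent rests on single points at the gas-phase geometries, in electronic energy at B3LYP-D3(BJ)/def2-SVP, and is set against the gas phase; the barrier is counted from the minimum at the reactant end of the path; up to 0.5 kcal/mol counts as about the same. The step comes out, in the calculation, with a barrier of 44.3 kcal/mol in the gas phase.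

B: Acetonitrile raises the barrier by 3.1 kcal/mol in the conductor-like model and raises it by 4.3 kcal/mol in SMD.

A: Toluene raises the barrier by 1.8 kcal/mol in the conductor-like model and raises it by 2.7 kcal/mol in SMD.

B: In the conductor-like model the barrier comes out 1.3 kcal/mol higher in acetonitrile than in toluene.

A: Charges are IAO charges. The labelled atoms are N3, N1, N7, C2 and N9, the ring atoms of the reactant as drawn, and at them C2-N7 and N3-N1 break while C2-N9 and N1-N7 are drawn as triple bonds in the products.

B: The labelled atoms bear 0.53 e less charge, whatever its sign, at the transition state than at the reactant end of the path. Take 100 steps computed alike whose labelled atoms bear over 0.10 e less charge, signs aside, at the transition state: acetonitrile in the conductor-like model lowers the barrier in 31 of them, leaves it about the same in 36 and raises it in 33; this step is among the 33 with the higher barrier; in SMD acetonitrile raises this step's barrier.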